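Bonds to sort out in `C[S@@+:9]([CH2-:6])[CH2:8][CH2:7]c1cccc(C#N)c1>>C[S:9][CH3:6].N#Cc1cccc([CH:7]=[CH2:8])c1`: H7-C6 forms, H7-C7 breaks, C8-S9 breaks.

As drawn, from left to right, this step is an alpha',beta elimination of a free sulfonium ylide over five centres, the ylide carbon taking the beta hydrogen, giving an alkene and a sulfide.

The reactant is one neutral molecule with two formal charges on neighbouring atoms: plus on the sulfur S9, minus on the carbon C6. S9 carries three carbons: a methyl group, the methylene C6 and the methylene C8 of a two-carbon chain. The drawing also fixes the configuration at S9. C8 is bonded to C7, a methylene carbon that carries the benzene ring, and H7 is one of the two hydrogens on C7. The ring has a cyano group meta to the chain. Worth noting for later: in the drawing, the connection from C6 to H7 runs through S9, C8 and C7. At the saddle point these reacting atoms form a ring of five atoms.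

The products are `C[S:9][CH3:6]`, dimethyl sulfide, and `[CH2:8]=[CH:7]c1cccc(C#N)c1`, a styrene with the cyano group meta to the vinyl group. C6 now bears three hydrogens, one of them the former H7, and S9 is a neutral sulfide sulfur. C7-C8 rises to a double bond, with C7 bearing the ring and one hydrogen and C8 a terminal methylene.

In this class one molecule passes through the saddle point; level, geometries and harmonic frequencies: B3LYP-D3(BJ)/def2-SVP; an ideal gas, 298.15 K, 1 atm; barriers count from the reactant at its lowest located minimum.

To reach a free energy of activation the electronic barrier is corrected for zero-point energy, for thermal enthalpy and, through minus the temperature times its change, for entropy.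

For this step the calculation gives 8.7 kcal/mol in electronic energy and 6.8 kcal/mol in free energy: its correction is -1.9 kcal/mol.

Counted over 62 of the class's steps, the correction has a median of -1.9 kcal/mol; the middle four fifths reach from -2.4 kcal/mol to -1.3 kcal/mol; the step told here lies inside that range.

An estimate for a further step of the class: its electronic barrier with 1.9 kcal/mol taken off, give or take 0.6 kcal/mol; at least four counted steps in five bear that out.

Applied here the rule yields 6.8 kcal/mol, the calculation 6.8 kcal/mol; that leaves 0.0 kcal/mol, which is inside the margin. This step's electronic barrier is better taken from ωB97M-V/def2-TZVP, which on the same geometries gives 16.5 kcal/mol.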